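`C=C[N:2]=[N+:4]=[N-:8].C1COC(C[C:7]#[CH:3])O1>>C=C[n:2]1[n:4][n:8][cH:3][c:7]1CC1OCCO1`

`C=C[N:2]=[N+:4]=[N-:8].COC(=O)CC[C:7]#[CH:3]>>C=C[n:2]1[n:4][n:8][cH:3][c:7]1CCC(=O)OC`

One class holds both reactions shown: taken from left to right as drawn, either one is a 1,3-dipolar cycloaddition of an azide to an alkyne.

Both reactions start from the same azide, with its vinyl group on N2, and from a terminal alkyne whose C3 carries a hydrogen and whose C7 carries a methylene carbon. In the 1,3-dioxolan-2-yl member, the left-hand side is that azide plus the alkyne whose methylene carbon bears a 1,3-dioxolan-2-yl ring. In the (methoxycarbonyl)methyl member, it is the azide plus the alkyne whose methylene carbon bears a (methoxycarbonyl)methyl group. The right-hand side of each member is a single molecule. In both members, N2-C7 forms and N8-C3 forms, and these two new bonds close a five-membered ring of N2, N4, N8, C3 and C7. The formal charges on N4 and N8 are gone on the right, and the triple bond between C7 and C3 is now a ring bond. The one group that changes is the 1,3-dioxolan-2-yl ring in one member and the (methoxycarbonyl)methyl group in the other. On both sides of each reaction, it stands on the methylene carbon attached to C7, with that one carbon between it and C7.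

The same structures, those optimised at B3LYP-D3(BJ)/def2-SVP, are used at both levels; gas phase and electronic energy are common to the four reaction energies; lower means more negative or less positive, and a lower member is named only where the two differ by more than 1.0 kcal/mol; right-hand side less left-hand side, taken between the separate, relaxed molecules of the two sides: that is either member's reaction energy.

The reaction energies at B3LYP-D3(BJ)/def2-SVP are -75.0 kcal/mol (the 1,3-dioxolan-2-yl member) and -72.8 kcal/mol (the (methoxycarbonyl)methyl member): the 1,3-dioxolan-2-yl member is lower in reaction energy by 2.2 kcal/mol.

The 1,3-dioxolan-2-yl member has a reaction energy of -74.3 kcal/mol at ωB97M-V/def2-TZVP, the (methoxycarbonyl)methyl member one of -72.0 kcal/mol: the 1,3-dioxolan-2-yl member is lower in reaction energy by 2.3 kcal/mol.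

The difference, the (methoxycarbonyl)methyl member's reaction energy less the 1,3-dioxolan-2-yl member's, is itself a reaction energy: that of a formal exchange, the (methoxycarbonyl)methyl member's reaction run forwards and the 1,3-dioxolan-2-yl member's run backwards.

The 1,3-dioxolan-2-yl member's reaction energy shifts by +0.7 kcal/mol between B3LYP-D3(BJ)/def2-SVP and ωB97M-V/def2-TZVP; the (methoxycarbonyl)methyl member's shifts by +0.8 kcal/mol; that takes the difference from +2.2 kcal/mol to +2.3 kcal/mol: a change of 0.1 kcal/mol.

Within the class (420 counted pairs from 327 reactions), 0.4 kcal/mol is the median size of a difference's change, 0.6 kcal/mol that of a reaction energy's shift; in eight pairs out of ten the change is 0.8 kcal/mol or less; a lower member is named at B3LYP-D3(BJ)/def2-SVP in 264 pairs; at ωB97M-V/def2-TZVP that member stays lower in 237, gives way in none, and the call is too close in 27; this pair is part of that count.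

Looking ahead to the next pair of this class, the difference at ωB97M-V/def2-TZVP can be put equal to the one at B3LYP-D3(BJ)/def2-SVP, a rule that is off by 0.8 kcal/mol or less eight times out of ten; in 237 of the 264 ranked pairs the lower member stays the same; the 0.4 kcal/mol of a difference compares with 0.6 kcal/mol for a reaction energy on its own: larger, though not double; the accuracy of either level is not what these counts test.

The rule, applied to this pair, misses by 0.1 kcal/mol, within the 0.8 kcal/mol allowed; the 1,3-dioxolan-2-yl member stays the lower member, at B3LYP-D3(BJ)/def2-SVP and at ωB97M-V/def2-TZVP.

How often such an estimate holds was counted on some computed cases of the class; for further cases it may hold less often.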